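`C[C@@H:6]1[C:9](=O)[CH:2]=[C:4]1c1ncco1`

The one bond we have to break on this board is C9-C6, and no bond forms between atoms that start apart: `C[C@@H:6]1[C:9](=O)[CH:2]=[C:4]1c1ncco1>>C/[CH:6]=[C:4](/c1ncco1)[CH:2]=[C:9]=O`. Let us read the left side slowly. We have a four-membered ring with a ketone in it and a ring double bond. Going round, C6 carries a methyl group and a hydrogen and is tied to the carbonyl carbon C9 and to C4. C9 is tied on to C2, which bears one hydrogen, and C2 is joined by the double bond to C4. C4 carries the oxazole ring, attached through the ring carbon that stands between oxygen and nitrogen.

On the right side the ring is gone. We read an open chain: the methyl group on C6, C6 double-bonded to C4, C4 bonded to C2, and C2 double-bonded to C9, which keeps its oxygen as the ketene end. The oxazole ring stays on C4.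

The step drawn here, read from left to right, is an electrocyclic ring opening of a cyclobutenone to a vinylketene.

As drawn, C4-C6 rises to a double bond, C9-C2 rises to a double bond, and C2-C4 drops to a single bond. The bond we keep our eye on is C9-C6.

We agree on our terms for the walk from left to right: barriers are counted from the minimum at the reactant end of the path; unless something else is named they are given in electronic energy, in the gas phase, at B3LYP-D3(BJ)/def2-SVP, and the bond orders are of Wiberg's kind, in the IAO basis.

We look at the length and bond order of C9-C6 on the climb. In the calculation, 24% into the stretch of the path in which the bonds change, the electronic energy at B3LYP-D3(BJ)/def2-SVP in the gas phase stands at 19.9 kcal/mol above the minimum at the reactant end of the path; C9-C6 is 1.84 Å long (bond order 0.73). Where does C9-C6 reach the midpoint of its change? C9-C6 reaches half of its change at 48% of the stretch of the path in which the bonds change. Where does the transition state lie? The transition state lies at 54% of that stretch. What do C9-C6 and the energy look like at that point? 54% into the stretch of the path in which the bonds change, the electronic energy at B3LYP-D3(BJ)/def2-SVP in the gas phase stands at 29.3 kcal/mol above the minimum at the reactant end of the path; C9-C6 is 2.12 Å long (bond order 0.41). The point at 54% of that stretch is not the path's end: its energy stands 31.0 kcal/mol above the minimum at the product end of the path. The step carries a -1.7 kcal/mol reaction energy at B3LYP-D3(BJ)/def2-SVP in the gas phase, in electronic energy, between the minima at the two ends of the path.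

How high is the barrier of the step? The calculation gives a barrier of 29.3 kcal/mol at B3LYP-D3(BJ)/def2-SVP in the gas phase, in electronic energy, above the minimum at the reactant end of the path, and beside it stands a barrier of 32.3 kcal/mol at ωB97M-V/def2-TZVP//B3LYP-D3(BJ)/def2-SVP in the gas phase, in electronic energy, above the minimum at the reactant end of the path. How far has the breaking bond C9-C6 come at the transition state? Early or late is judged here by the bond order: the breaking bond has come 58% of its way at the transition state (early under 40%, late over 60%), which makes it central; the place on the way, in per cent of the stretch, is a second measure.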